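Read off `FC(F)(F)[C:1]#[N+:3][O-:6].O=[N+]([O-])/[CH:7]=[CH:4]/C(F)(F)F>>O=[N+]([O-])[C@@H:7]1[C:1](C(F)(F)F)=[N:3][O:6][C@H:4]1C(F)(F)F`, the bonds to be made are C1-C7 and O6-C4, and C1-N3 and C7-C4 each have to give up one bond.

The step drawn here, read from left to right, is a 1,3-dipolar cycloaddition of a nitrile oxide to an alkene.

The nitrile oxide `[O-:6][N+:3]#[C:1]C(F)(F)F` is a chain of three atoms: C1, N3 and O6. C1 carries a trifluoromethyl group and is triply bonded to N3. N3 bears the formal plus charge, and O6, singly bonded to N3, bears the formal minus charge. The two ends of this chain, C1 and O6, are the atoms that take up new bonds. The alkene `O=[N+]([O-])/[CH:7]=[CH:4]/C(F)(F)F` brings C7 and C4, joined by a double bond. C7 carries a nitro group and one hydrogen, C4 a trifluoromethyl group and one hydrogen, and the two groups stand trans across the double bond as drawn. The nitro group stays intact in the drawing, and no atom leaves either molecule.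

The pairing as drawn puts C1 on C7, the carbon with the nitro group, and O6 on C4, the carbon with the trifluoromethyl group. C1-C7 forms as a new carbon-carbon bond and O6-C4 forms as a new carbon-oxygen bond. C1-N3 drops to a double bond, and C7-C4 drops to a single bond. O6-N3 is drawn as a single bond on both sides of the arrow. What is new in the product is a five-membered ring through C7, C1, N3, O6 and C4, with no formal charge on N3 or O6, and with C7 and C4 now stereocentres.

Both barriers are electronic energies in the gas phase, counted from the separated molecules, on geometries from B3LYP-D3(BJ)/def2-SVP. 13.7 kcal/mol at B3LYP/def2-SVP, 6.4 kcal/mol at B3LYP-D3(BJ)/def2-SVP: this step's barrier moves by -7.3 kcal/mol between the two. Among the 1,453 steps of its class computed alike the median move is -7.7 kcal/mol; between -9.1 kcal/mol and -6.3 kcal/mol lie eight of ten: this step lies inside that span. The barrier at B3LYP/def2-SVP with the class's median added came within 1.4 kcal/mol of the barrier at B3LYP-D3(BJ)/def2-SVP in eight of ten or more of these steps: allow for as much on a next step of the class. Held against this step: the sum, 6.0 kcal/mol, lies 0.4 kcal/mol from the barrier at B3LYP-D3(BJ)/def2-SVP, 6.4 kcal/mol: inside the allowance.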